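`Fc1ccc([C@@H:2]2[CH2:9][CH:5]=[N:6]2)cc1>>Fc1ccc(/[CH:2]=[N:6]/[CH:5]=[CH2:9])cc1`

`c1coc([C@@H:2]2[N:6]=[CH:5][CH2:9]2)n1>>c1coc(/[CH:2]=[N:6]/[CH:5]=[CH2:9])n1`

The two reactions shown share their class: either one, taken from left to right as drawn, is a four-electron ring opening of a 1-azetine.

The single change between the two structures is the group on C2: a 4-fluorophenyl ring in the 4-fluorophenyl member, an oxazol-2-yl ring in the oxazol-2-yl member. On the left-hand side of each reaction stands a four-membered ring of C2, C9, C5 and N6. C2 carries the group and one hydrogen, C9 is a methylene carbon, and C5 and N6 share a double bond. On the right-hand side of each stands an open chain: the group, then C2, N6, C5 and C9 in a row, with C9 as a methylene end. The C9-C2 bond breaks. C5-N6 drops to a single bond. C9-C5 and N6-C2, single bonds on the left-hand side, each rise to a double bond on the right-hand side. On both sides the group is attached directly to C2, an atom whose bonds change. In the 4-fluorophenyl member, the attachment point is a benzene ring carbon, and the fluorine stands para to it, further off. In the oxazol-2-yl member, the attachment point is the ring carbon between the oxygen and the nitrogen.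

Two reaction energies within 1.0 kcal/mol of each other are too close to call; otherwise the more negative one is named as the lower; right-hand side less left-hand side, taken between the reactant and the product, each at its lowest located minimum: that is either member's reaction energy; the reaction energies compared are electronic ones, from the single level B3LYP-D3(BJ)/def2-SVP; reactants and products keep their gas-phase structures, and the solvent model is applied to these in a single-point calculation.

Taken in the gas phase, the reaction energy is -16.2 kcal/mol in the 4-fluorophenyl member's case and -13.3 kcal/mol in the oxazol-2-yl member's: the 4-fluorophenyl member is lower in reaction energy by 2.9 kcal/mol.

The reaction energies in a conductor-like polarizable continuum model of toluene are -15.7 kcal/mol (the 4-fluorophenyl member) and -13.0 kcal/mol (the oxazol-2-yl member): a difference of 2.7 kcal/mol, and the 4-fluorophenyl member lies lower.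

Run the oxazol-2-yl member's reaction forwards and the 4-fluorophenyl member's backwards, on paper: the energy of that exchange is the oxazol-2-yl member's reaction energy less the 4-fluorophenyl member's.

The step from the gas phase to the conductor-like model of toluene changes the reaction energy of the 4-fluorophenyl member by +0.5 kcal/mol and that of the oxazol-2-yl member by +0.3 kcal/mol; with its sign, the difference is +2.9 kcal/mol before and +2.7 kcal/mol after the change, 0.2 kcal/mol apart.

For this class the count runs over 313 pairs, which draw on 264 reactions: a pair's difference changes by a median of 0.2 kcal/mol, against 0.5 kcal/mol for a reaction energy alone, both as sizes; in eight pairs out of ten the change is 0.5 kcal/mol or less; of 232 pairs with a lower member in the gas phase, that member is still the lower in the conductor-like model of toluene in 225, the other one in none, and the call is too close in 7; that count includes this pair.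

Given a further pair from this class, take the difference in the conductor-like model of toluene to be its value in the gas phase: within 0.5 kcal/mol of that value eight times out of ten; of the 232 ranked pairs the ranking survives in 225; single reaction energies are shifted at least twice as much, 0.5 kcal/mol against 0.2 kcal/mol in the median; the accuracy of the continuum model is not what these counts test.

This pair's own difference changes by 0.2 kcal/mol between the two settings, within the rule's 0.5 kcal/mol; the 4-fluorophenyl member stays the lower member, in the gas phase and in the conductor-like model of toluene.

How often such an estimate holds was counted on some computed cases of the class; for further cases it may hold less often.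

With the geometries unchanged, a better level, ωB97M-V/def2-TZVP, gives gas-phase reaction energies of -9.6 kcal/mol for the 4-fluorophenyl member and -6.2 kcal/mol for the oxazol-2-yl member.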